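Let us start with what stands on the board. We have `C/[CH:7]=[CH:3]/[CH2:5][CH2:8]/[CH:6]=[CH:9]/c1cccnc1`, and the six carbons we care about run C7, C3, C5, C8, C6, C9. A methyl group sits on C7 and a pyridyl ring sits on C9. Both double bonds, C7-C3 and C6-C9, are drawn trans. C5 and C8 are plain methylene carbons, joined to each other by a single bond in the middle of the chain.

Now, what has to happen? We write the whole change as `C/[CH:7]=[CH:3]/[CH2:5][CH2:8]/[CH:6]=[CH:9]/c1cccnc1>>C[C@@H:7]([CH:3]=[CH2:5])[C@H:9](c1cccnc1)[CH:6]=[CH2:8]`. C7-C9 forms and C5-C8 breaks. C3-C5 rises to a double bond, C8-C6 rises to a double bond, C7-C3 drops to a single bond, and C6-C9 drops to a single bond. C7 and C9 become stereocentres, one bearing the methyl group and the other the pyridyl ring.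

Both rival paths make and break these same bonds, with the reacting atoms in a ring of six. What separates them is the name of that ring's shape: boat or chair. The boat path ends at `[CH2:5]=[CH:3][C@H:7](C)[C@@H:9]([CH:6]=[CH2:8])c1cccnc1` and the chair path at `[CH2:8]=[CH:6][C@H:9](c1cccnc1)[C@@H:7](C)[CH:3]=[CH2:5]`. These two have the same connectivity and opposite relative configuration at C7 and C9.

What should the structures alone tell us about this fork? The forecaster pictured the chair with the two allyl halves staggered. It reasoned that the methyl and pyridyl groups could both take pseudo-equatorial positions there. The forecaster pictured the boat with the two allyl halves eclipsed. It reasoned that C3 and C6 would be brought close together in the boat. The forecaster thought that the pyridyl ring would magnify the cost of that eclipsed geometry. The forecaster expected that the chair path would have the clearly lower barrier. It judged that the gap would sit near the typical chair-boat separation for an acyclic diene and would be slightly enlarged by the aryl group.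

Energies are given in electronic energy at ωB97M-V/def2-TZVP//B3LYP-D3(BJ)/def2-SVP in the gas phase, unless something else is named, and a barrier is counted from the reactant at its lowest located minimum. For the ordering of boat and chair, the blind forecast that the chair path would have the lower barrier holds: the barrier in electronic energy above the reactant at its lowest located minimum at ωB97M-V/def2-TZVP//B3LYP-D3(BJ)/def2-SVP in the gas phase on the boat path, 47.7 kcal/mol, is higher than that on the chair path, 39.2 kcal/mol. The size of the separation comes next. The blind forecast of 6.0 kcal/mol for the gap by which the chair path would lie below the other, both barriers taken in electronic energy above the reactant at its lowest located minimum at ωB97M-V/def2-TZVP//B3LYP-D3(BJ)/def2-SVP in the gas phase, came out 2.5 kcal/mol too small.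

Now we walk along each path to its saddle point. On the boat path the optimised structure has 2.34 Å for C7-C9 and 2.42 Å for C5-C8 at the boat transition state. The chair saddle point shows 2.16 Å for C7-C9 and 2.26 Å for C5-C8 at the chair transition state. Bond orders are Wiberg bond orders in the IAO basis, at B3LYP-D3(BJ)/def2-SVP. Reading the boat saddle point in those terms, at the boat transition state, C5-C8 is further along than C7-C9. Placing each saddle point along its own path, the transition state is central in both paths.

Back to the common zero, with both saddle points on the board. The barrier in electronic energy above the reactant at its lowest located minimum at ωB97M-V/def2-TZVP//B3LYP-D3(BJ)/def2-SVP in the gas phase of the chair path lies 8.5 kcal/mol below that of the boat path. For the fork we drew, the chair path is favoured over the boat path, of the paths computed.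

What sets the two saddle points apart? We take one question at a time. How far have the bonds travelled on average? The mean share of their change in bond order that the two forming and breaking bonds have made at the boat transition state, 54%, and that at the chair transition state, 55%, are about the same. How evenly do the two bonds move? The synchronicity at the boat transition state, 0.66, is smaller than that at the chair transition state, 0.81. What about the new bond itself? C7-C9 at the boat transition state, 2.34 Å, is longer than that bond at the chair transition state, 2.16 Å. Where do the two products stand against the reactant? The reaction energy in electronic energy between the separate, relaxed molecules of the two sides at ωB97M-V/def2-TZVP//B3LYP-D3(BJ)/def2-SVP in the gas phase on the boat path, 5.0 kcal/mol, and that on the chair path, 5.0 kcal/mol, are about the same. One more pair of barriers belongs on the board. The barrier in electronic energy above the reactant at its lowest located minimum at B3LYP-D3(BJ)/def2-SVP in the gas phase on the chair path, 33.7 kcal/mol, is lower than that on the boat path, 39.7 kcal/mol.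

And the C5-C8 distance at the transition state, does it go along with the barrier?

In this pair the lower barrier in electronic energy above the reactant at its lowest located minimum at ωB97M-V/def2-TZVP//B3LYP-D3(BJ)/def2-SVP in the gas phase goes with the shorter C5-C8 distance at the transition state.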